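`CC(C)[N+:7]([BH-:5](C)C)=[CH2:9]>>CC(C)[N:7]([B:5](C)C)[CH3:9]`

`C[BH-:5](C)[N+:7](c1cccc(Cl)c1)=[CH2:9]>>C[B:5](C)[N:7](c1cccc(Cl)c1)[CH3:9]`

The pair shown is made of two reactions of a single class: from left to right as drawn, a hydride shift from boron to carbon in the Lewis adduct of a borane and an imine each time.

The single change between the two structures is the group on N7: an isopropyl group in the isopropyl member, a 3-chlorophenyl group in the 3-chlorophenyl member. The left-hand side of each reaction is one molecule with two formal charges, positive on N7 and negative on B5. There, N7 is joined to the methylene carbon C9 by a double bond and to B5 by a single bond, and B5 carries the hydrogen H5 along with two methyl groups. The right-hand side is again one molecule, now neutral, with B5 three-coordinate. In both reactions H5-C9 forms, which makes C9 a methyl carbon on N7. B5-H5 breaks, and C9-N7 drops to a single bond. The changed group stands directly on N7 on both sides, bound through the central carbon of the isopropyl group or through a ring carbon of the 3-chlorophenyl group. N7 is one of the atoms whose bonds change, and C9, B5 and H5 lie outside the group. The chlorine atom lies further off, on the ring position meta to the carbon bound to N7.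

Which member has the lower, that is the more negative, reaction energy is said only for differences above 1.0 kcal/mol; both reaction energies are defined alike: the difference between the reactant and the product, each at its lowest located minimum, with the left-hand side subtracted; the four numbers rest on the structures optimised at B3LYP-D3(BJ)/def2-SVP; neither the kind of energy nor the medium changes: each number is an electronic reaction energy in the gas phase.

The reaction energies at M06-2X/def2-TZVP are -33.7 kcal/mol (the isopropyl member) and -38.5 kcal/mol (the 3-chlorophenyl member): the 3-chlorophenyl member is lower in reaction energy by 4.8 kcal/mol.

The isopropyl member's reaction energy at ωB97M-V/def2-TZVP amounts to -33.8 kcal/mol, the 3-chlorophenyl member's to -38.5 kcal/mol; the 3-chlorophenyl member's reaction energy is the lower of the two, by 4.7 kcal/mol.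

The difference, the 3-chlorophenyl member's reaction energy less the isopropyl member's, is what a formal exchange would cost or give: the 3-chlorophenyl member's reaction forwards together with the isopropyl member's backwards.

The step from M06-2X/def2-TZVP to ωB97M-V/def2-TZVP changes the reaction energy of the isopropyl member by -0.1 kcal/mol and that of the 3-chlorophenyl member by 0.0 kcal/mol; that takes the difference from -4.8 kcal/mol to -4.7 kcal/mol: a change of 0.1 kcal/mol.

The count for this class covers 115 pairs built from 80 reactions: signs aside, the median is 0.6 kcal/mol for a reaction energy's shift and 0.2 kcal/mol for a difference's change, and 0.4 kcal/mol bounds the change in eight pairs out of ten; of 82 pairs with a lower member at M06-2X/def2-TZVP, that member is still the lower at ωB97M-V/def2-TZVP in 78, the other one in none, and the call is too close in 4; that count includes this pair.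

If a further pair from the class is to be judged, estimate the difference at ωB97M-V/def2-TZVP by the one at M06-2X/def2-TZVP; eight times out of ten the two lie within 0.4 kcal/mol; of the 82 ranked pairs the ranking survives in 78; for a single reaction energy the median shift is 0.6 kcal/mol, two times the difference's 0.2 kcal/mol or more; the counts compare one setting with the other and give no verdict on either level.

Carried over unchanged, this pair's difference would be off by 0.1 kcal/mol, within the 0.4 kcal/mol allowed; at M06-2X/def2-TZVP as at ωB97M-V/def2-TZVP, the lower reaction energy belongs to the 3-chlorophenyl member.

How often such an estimate holds was counted on some computed cases of the class; for further cases it may hold less often.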